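Notes on the tert-butyl diazo case, fork in the regiochemistry. In `CC(C)(C)[CH:9]=[N+:2]=[N-:6]` the terminal carbon C9 carries the tert-butyl group and one hydrogen and is bonded to N2, with N6 at the other end of the chain. In `FC(F)[C:1]#[CH:8]` the two alkyne carbons differ: C1 carries the difluoromethyl group, C8 carries a hydrogen. Two ends on each molecule, so two ways to pair them up.

Way one: `CC(C)(C)[CH:9]=[N+:2]=[N-:6].FC(F)[C:1]#[CH:8]>>CC(C)(C)[C@H:9]1[N:2]=[N:6][CH:8]=[C:1]1C(F)F`. This is the substituted carbon at carbon path. C9-C1 forms and N6-C8 forms, and the ring carbon bearing the tert-butyl group ends up next to the ring carbon bearing the difluoromethyl group.

Way two: `CC(C)(C)[CH:9]=[N+:2]=[N-:6].FC(F)[C:1]#[CH:8]>>CC(C)(C)[C@H:9]1[N:2]=[N:6][C:1](C(F)F)=[CH:8]1`. This is the substituted carbon at nitrogen path. C9-C8 forms and N6-C1 forms, and the ring carbon bearing the difluoromethyl group ends up bonded to N6. On both paths C9-N2 drops to a single bond, C1-C8 drops from a triple to a double bond, and each product is a five-membered ring.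

What would one guess from the drawings alone? The forecaster reasoned that C9 would be the nucleophilic end of the dipole and N6 the electrophilic end. It reasoned that the difluoromethyl group would polarize the triple bond and leave C8 the more electrophilic alkyne carbon. The forecaster expected that the best orbital match would pair C9 with C8 and N6 with C1. It thought that the tert-butyl and difluoromethyl groups would get in each other's way on adjacent ring atoms along the other pairing. It thought that these two effects would point the same way. The forecaster argued that the substituted carbon at nitrogen path would have the lower barrier.

Barriers are counted from the separated molecules; unless something else is named they are given in electronic energy, in the gas phase, at ωB97M-V/def2-TZVP//B3LYP-D3(BJ)/def2-SVP. The blind forecast that the substituted carbon at nitrogen path would have the lower barrier does not hold: the barrier in electronic energy above the separated molecules at ωB97M-V/def2-TZVP//B3LYP-D3(BJ)/def2-SVP in the gas phase on the substituted carbon at carbon path, 9.1 kcal/mol, and that on the substituted carbon at nitrogen path, 9.5 kcal/mol, are about the same.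

Now the gap itself. The barrier in electronic energy above the separated molecules at ωB97M-V/def2-TZVP//B3LYP-D3(BJ)/def2-SVP in the gas phase of the substituted carbon at nitrogen path and that of the substituted carbon at carbon path lie 0.4 kcal/mol apart, which counts as about the same. The substituted carbon at carbon path and the substituted carbon at nitrogen path lie too close to name a winner.

Next, the two saddle points. At each one the reacting atoms form a ring of five atoms. The transition state is early in both paths. For everything below, charges are IAO charges and bond orders are Wiberg bond orders in the IAO basis, at B3LYP-D3(BJ)/def2-SVP. On progress at the saddle point, the two paths are about the same in the mean share of their change in bond order that the two forming bonds have made, the charge on C9 and the charge on N6, all at the transition state. What sets the two apart? The synchronicity at the transition state of the substituted carbon at nitrogen path, 0.79, is smaller than that at the transition state of the substituted carbon at carbon path, 0.91.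

Turning to the alkyne carbons, the substituted carbon at carbon path shows a charge of -0.12 e on C1 at the transition state of the substituted carbon at carbon path, with a charge of -0.21 e on C8 beside it. The substituted carbon at nitrogen path shows a charge of -0.11 e on C1 at the transition state of the substituted carbon at nitrogen path, with a charge of -0.21 e on C8 beside it.

Moving on to the two ring products, the reaction energy in electronic energy between the separate, relaxed molecules of the two sides at ωB97M-V/def2-TZVP//B3LYP-D3(BJ)/def2-SVP in the gas phase on the substituted carbon at carbon path, -62.2 kcal/mol, and that on the substituted carbon at nitrogen path, -63.2 kcal/mol, are about the same. Worth remembering too that the barrier in electronic energy above the separated molecules at B3LYP-D3(BJ)/def2-SVP in the gas phase on the substituted carbon at carbon path, 3.7 kcal/mol, is lower than that on the substituted carbon at nitrogen path, 6.3 kcal/mol.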